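Take a look at the reaction on the board: `COc1ccc([C:7]#[N+:3][CH2-:6])cc1.FC(F)(F)[C:9]#[CH:8]>>COc1ccc([C:7]2=[N:3][CH2:6][C:9](C(F)(F)F)=[CH:8]2)cc1`. What sits on the reacting atoms? In the left-hand partner, C7 carries a benzene ring with a methoxy group at the opposite ring position, and C7 is triply bonded to N3. N3 bears a formal plus charge, and its other neighbour is C6, a methylene end with two hydrogens and a formal minus charge. So you have a chain of three heavy atoms, C7, N3 and C6, with an aryl group on one end and hydrogens on the other. In the right-hand partner, a triple bond joins C8 and C9. C8 is the terminal carbon and carries one hydrogen; C9 carries the trifluoromethyl group.

What can you read off the product? It holds a five-membered ring. Walk round it and you pass C7, N3, C6, C9 and C8, and then you are back at C7. Which end of the chain has met which end of the triple bond? C7, with its aryl group, is now bonded to C8, the carbon with the hydrogen, and C6 is bonded to C9, the carbon with the trifluoromethyl group. So two bonds form, C7-C8 and C6-C9, and C8 stands between the two ring carbons that bear the substituents. The drawn product has no formal charges left. C8 keeps its hydrogen and C6 keeps both of its own.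

How high is the pass that leads from the two partners to that ring? No structure was relaxed in a solvent: each number there rests on single points at the gas-phase geometries and is set against the gas phase; energies are electronic, at B3LYP-D3(BJ)/def2-SVP, the barrier counted from the complex of the two partners; 0.5 kcal/mol or less counts as about the same. For the joining of these two partners, the calculation finds a barrier of 4.0 kcal/mol in the gas phase. With the conductor-like model, acetonitrile lowers the barrier by 0.9 kcal/mol; toluene lowers it by 0.5 kcal/mol: the second counts as about the same as in the gas phase. With SMD, acetonitrile lowers the barrier by 0.7 kcal/mol; toluene lowers it by 0.1 kcal/mol: the second counts as about the same as in the gas phase. For each solvent the two continuum models, the conductor-like one and SMD, give barriers within 0.5 kcal/mol of each other. Charges are IAO charges. The labelled atoms are C7, the carbon that carries the aryl group, N3 beside it, the methylene carbon C6, and the two carbons of the triple bond, C8 and C9; at them C7-C8 and C6-C9 form, and C7-N3 and C8-C9 each go from the triple bond drawn on the left to the double bond drawn on the right. The labelled atoms bear about as much charge, whatever its sign, at the transition state as at the reactant end of the path. Of every 100 steps computed alike whose labelled atoms bear about as much charge, signs aside, at the transition state, acetonitrile in the conductor-like model lowers the barrier in 48, leaves it about the same in 35 and raises it in 17: this step is one of the 48 with the lower barrier; in SMD acetonitrile lowers this step's barrier.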